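The question is which bonds have to be made and broken in `Fc1cccc(C[S@H+:6][SiH2-:2])c1>>Fc1cccc(C[S:6][SiH3:2])c1`, and what the count of molecules and the class of the step tell about its correction. The bond Si2-H6 has to form and the bond S6-H6 has to break. As drawn, from left to right, this step is a shift of a hydrogen from sulfur to silicon in the Lewis adduct of a silylene with a single thiol molecule, the second half of the insertion into the S-H bond, computed in the gas phase. On the left stands a single molecule, neutral overall, with two formal charges: S6 is positive and Si2 is negative. S6 carries H6, Si2 and a methylene group, and that methylene group links it to a benzene ring with a fluorine in the meta position. Si2 has three bonds and a negative charge, which leaves it a lone pair as drawn. The drawing marks S6 as a stereocentre, with three different groups and a lone pair. On the right stands again one molecule, an isomer of the left one, with no formal charge on any atom. It is a sulfide in which S6 has two bonds and two lone pairs and is no stereocentre, and Si2 has four bonds, one of them the new bond to the former H6. H6 is the one atom that changes partner, and its two partners, S6 and Si2, are directly bonded neighbours on both sides. Throughout this class one molecule becomes another; the two reaction energies told here are taken between the reactant and the product, each at its lowest located minimum, as the product side's energy less the reactant side's; geometries, harmonic frequencies and energies are all computed at B3LYP-D3(BJ)/def2-SVP in the gas phase. For this step the calculation gives a reaction energy of -44.1 kcal/mol in electronic energy and of -43.2 kcal/mol with zero-point energy: its correction is +0.9 kcal/mol. With the count of molecules unchanged no vibration is won from free motion or lost to it; each vibration holds zero-point energy even at absolute zero, and the correction comes from how stiff the vibrations are on either side. For the 17,607 computed steps of whatever class in which one molecule becomes another, the largest with 26 non-hydrogen atoms, 0.0 kcal/mol is the median correction, and from -0.9 kcal/mol to +1.9 kcal/mol lie four in five; without a class to go by, the rule by the count of molecules gives the estimate: the electronic reaction energy itself, with a margin of 1.9 kcal/mol. Within the class, over 141 counted steps, the correction has its median at +0.8 kcal/mol; +0.7 kcal/mol to +1.0 kcal/mol holds four of five; this step lies inside that range. The reaction energy with zero-point energy of a further step of this class is estimated as its electronic reaction energy plus 0.8 kcal/mol, the margin being 0.2 kcal/mol (how far that range reaches from its median: at least four in five of the counted steps stay within that margin); the margins told here describe the correction's spread, not the reaction energy's accuracy. On this step the rule by the count of molecules adds nothing: -44.1 kcal/mol against -43.2 kcal/mol computed, 0.9 kcal/mol apart, inside the count's margin of 1.9 kcal/mol. By the class's rule the estimate is -44.1 kcal/mol plus 0.8 kcal/mol, or -43.3 kcal/mol: a gap of 0.1 kcal/mol to the computed -43.2 kcal/mol, inside that rule's margin of 0.2 kcal/mol; the nearer estimate is the class's.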